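Which bonds change when this amine oxide rearranges, and what stands on each atom that takes part? Let us read the groups off both sides of the drawing: `C[N+:4](C)([C@@H:3](C1OCCO1)[CH:1]=[CH2:6])[O-:7]>>C[N:4](C)[O:7][CH2:6]/[CH:1]=[CH:3]/C1OCCO1`. The step drawn here, read from left to right, is a [2,3]-Meisenheimer rearrangement of an allylic amine oxide.

On the left, N4 carries a formal positive charge and O7 a formal negative charge. Besides O7, N4 bears two methyl groups and C3. C3 is a stereocentre as drawn, with one hydrogen, a vinyl group and a dioxolane ring, joined to that ring through the carbon between its two oxygens. The vinyl group consists of C1, bonded to C3, and the methylene end C6, doubly bonded to C1.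

On the right stands a neutral hydroxylamine ether, in which neither N4 nor O7 has a formal charge. N4 bears the two methyl groups and O7, while O7 bears C6. C6-O7 is the new bond, and C3-N4 is gone. C6-C1 drops to a single bond, and C1-C3 rises to a double bond, drawn trans. C3 is now an alkene carbon with one hydrogen and the dioxolane ring.

Both levels are run on one set of geometries, from B3LYP-D3(BJ)/def2-SVP; each reaction energy is taken between the reactant and the product, each at its lowest located minimum; the comparison is of electronic energies in the gas phase. The reaction energy of this step is -14.6 kcal/mol at B3LYP-D3(BJ)/def2-SVP, -12.1 kcal/mol at B3LYP-D3(BJ)/def2-TZVP: the reaction energy shifts by +2.5 kcal/mol. Over 91 counted steps of this class, shifts run from +2.6 kcal/mol to +4.5 kcal/mol in eight cases of ten, with a median of +3.5 kcal/mol; not among those counted, this step lies under that span. For a further step of this class, the estimate of the reaction energy at B3LYP-D3(BJ)/def2-TZVP is the value at B3LYP-D3(BJ)/def2-SVP plus 3.5 kcal/mol, usually to within 1.0 kcal/mol (how far that span reaches from its median); it is the shift's spread that the margin measures: how near either level comes to the true value is another matter. Applied to this step, the rule turns -14.6 kcal/mol into -11.1 kcal/mol (plus 3.5 kcal/mol), against -12.1 kcal/mol at B3LYP-D3(BJ)/def2-TZVP, 1.0 kcal/mol away, inside the margin; taken over unchanged, the value at B3LYP-D3(BJ)/def2-SVP would lie 2.5 kcal/mol from the one at B3LYP-D3(BJ)/def2-TZVP; since the margin is the span's longer side, a step beyond the end nearer the median can still lie inside it.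

How often such an estimate holds was counted on some computed cases of the class; for further cases it may hold less often.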